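Start with what the drawings give you. In `[O:3]=[C:6]=CCl` the central carbon C6 carries O3 on one side and, on the other, a carbon bearing a chlorine. In `CO[C:4](C)=[C:8]=O` the end carbon C4 bears a methoxy group and a methyl group, and it is double-bonded to C8, which carries its own oxygen. The step drawn here, read from left to right, is a [2+2] cycloaddition of two ketenes to a 4-alkylidene beta-lactone (the diketene type). C4-C6 forms and C8-O3 forms. C4-C8 drops to a single bond, and C6-O3 drops to a single bond. The product carries a four-membered ring, with the chlorine on a carbon outside it.

From the structures one would expect C4 to attack C6, with O3 then swinging onto C8. The forecaster reasoned that the methoxy and methyl groups should make C4 a stronger nucleophile, and that the chlorine should make C6 more electrophilic. Those effects should bring the barrier below that of two plain ketenes, but the forecaster argued that twisting two cumulenes and building a four-membered ring should still cost energy. The forecaster judged that exchanging two cumulenes for a lactone carbonyl, an enol ester double bond and two new single bonds should release energy, and that the small ring should take part of it back.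

Now to the calculation, where the level is ωB97M-V/def2-TZVP//B3LYP-D3(BJ)/def2-SVP in the gas phase and the energies are given in electronic energy, unless something else is named; a barrier is counted from the separated molecules. For this step it arrives at a barrier in electronic energy above the separated molecules at ωB97M-V/def2-TZVP//B3LYP-D3(BJ)/def2-SVP in the gas phase that comes to 14.2 kcal/mol. The blind forecast of 23.0 kcal/mol for the barrier in electronic energy above the separated molecules at ωB97M-V/def2-TZVP//B3LYP-D3(BJ)/def2-SVP in the gas phase was 8.8 kcal/mol too high. For the step as a whole, the computed figure is a reaction energy of -46.0 kcal/mol in electronic energy between the separate, relaxed molecules of the two sides at ωB97M-V/def2-TZVP//B3LYP-D3(BJ)/def2-SVP in the gas phase. The blind forecast of -24.0 kcal/mol for the reaction energy in electronic energy between the separate, relaxed molecules of the two sides at ωB97M-V/def2-TZVP//B3LYP-D3(BJ)/def2-SVP in the gas phase was 22.0 kcal/mol too high.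

There is a second place to start the count. The same saddle point then carries a barrier in electronic energy above the complex of the two partners at ωB97M-V/def2-TZVP//B3LYP-D3(BJ)/def2-SVP in the gas phase that comes to 17.1 kcal/mol. Counted from the complex of the two partners the barrier in electronic energy at B3LYP-D3(BJ)/def2-SVP in the gas phase is 4.7 kcal/mol higher than counted from the separated molecules. Keep basis-set superposition in mind: with a double-zeta basis, partners that sit close use each other's basis functions, so the complex and the saddle point both come out a few kcal/mol too low relative to the separated molecules.

How far does the number move with the method? Keeping the structures of the saddle point and of the minima on both sides as B3LYP-D3(BJ)/def2-SVP gave them, the barrier in electronic energy above the separated molecules in the gas phase is 10.9 kcal/mol at B3LYP-D3(BJ)/def2-SVP, 14.1 kcal/mol at B3LYP-D3(BJ)/def2-TZVP, 9.2 kcal/mol at PBE0-D3(BJ)/def2-SVP, 16.5 kcal/mol at ωB97X-D/def2-TZVP and 14.2 kcal/mol at ωB97M-V/def2-TZVP. Taking the methods one at a time, set against B3LYP-D3(BJ)/def2-SVP, B3LYP-D3(BJ)/def2-TZVP//B3LYP-D3(BJ)/def2-SVP raises the barrier, counted from the separated molecules, by 3.3 kcal/mol, both in electronic energy in the gas phase. For the next one, set against B3LYP-D3(BJ)/def2-SVP, PBE0-D3(BJ)/def2-SVP//B3LYP-D3(BJ)/def2-SVP lowers the barrier, counted from the separated molecules, by 1.6 kcal/mol, both in electronic energy in the gas phase. And for the remaining one, set against B3LYP-D3(BJ)/def2-SVP, ωB97X-D/def2-TZVP//B3LYP-D3(BJ)/def2-SVP raises the barrier, counted from the separated molecules, by 5.7 kcal/mol, both in electronic energy in the gas phase.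

Last comes the surrounding medium, with two continuum models for each of two solvents. For the first solvent, going from the gas phase to a conductor-like polarizable continuum model of acetonitrile at B3LYP-D3(BJ)/def2-SVP, in electronic energy, lowers the barrier, counted from the separated molecules, by 2.9 kcal/mol, and going from the gas phase to the SMD (solvation model based on density) continuum model of acetonitrile at B3LYP-D3(BJ)/def2-SVP, in electronic energy, lowers the barrier, counted from the separated molecules, by 3.4 kcal/mol. For the second, going from the gas phase to a conductor-like polarizable continuum model of toluene at B3LYP-D3(BJ)/def2-SVP, in electronic energy, lowers the barrier, counted from the separated molecules, by 1.5 kcal/mol, and going from the gas phase to the SMD (solvation model based on density) continuum model of toluene at B3LYP-D3(BJ)/def2-SVP, in electronic energy, lowers the barrier, counted from the separated molecules, by 1.3 kcal/mol.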